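Reading `C[CH2:9][OH:3].COCC[C:7](C)=[O:2]>>C[CH:9]=[O:3].COCC[C@H:7](C)[OH:2]` from the left, C9 of the ethanol bears the hydroxyl group with O3 and H3, a methyl group and two hydrogens, one of them H9. In the ketone, C7 carries the carbonyl oxygen O2, a methyl group and a methoxyethyl chain, whose ether oxygen stands two carbons away from C7. As drawn, from left to right, this step is an uncatalysed transfer of two hydrogens from an alcohol to a carbonyl group. H9 passes from C9 to C7: H9-C9 breaks and H9-C7 forms. H3 passes from O3 to O2: O3-H3 breaks and H3-O2 forms. C9-O3 rises to a double bond, and C7-O2 drops to a single bond. The ethanol ends as acetaldehyde, with C9 holding O3, the methyl group and one hydrogen. In the alcohol product, C7 bears four different groups: the former H9, the hydroxyl group with O2 and H3, the methyl group and the methoxyethyl chain. That makes C7 a stereocentre, and the product is drawn as a single mirror-image form. The structures are the gas-phase ones throughout, and a solvent model is laid on them in single-point calculations; as its zero a barrier has the separated molecules; one level serves throughout, B3LYP-D3(BJ)/def2-SVP, and the energies are electronic. For this step the calculation gives a barrier of 18.8 kcal/mol in the gas phase and of 20.5 kcal/mol in a conductor-like polarizable continuum model of toluene: the change of medium shifts the barrier by +1.7 kcal/mol. Looking at all 249 counted steps of this class, the shifts centre on a median of +1.4 kcal/mol, with eight of ten inside +1.0 kcal/mol to +1.7 kcal/mol; this step is one of the counted; it lies at the upper edge of that span. Should a further step of the class come up, the barrier in the conductor-like model of toluene is estimated as the one in the gas phase plus 1.4 kcal/mol, the margin being 0.4 kcal/mol, the span's greatest distance from the median; that margin is on the change of medium alone. Carried out on this step, the rule gives 18.8 kcal/mol plus 1.4 kcal/mol, that is 20.2 kcal/mol; computed in the conductor-like model of toluene, the barrier is 20.5 kcal/mol; the gap, 0.3 kcal/mol, lies inside the margin; with nothing added the gap would be 1.7 kcal/mol. B3LYP-D3(BJ)/def2-SVP puts this step's gas-phase barrier too low: on the same geometries ωB97M-V/def2-TZVP gives 28.7 kcal/mol.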